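`F[Si:2](F)(F)[CH2:5]/[CH:4]=[CH:3]/C1OCCO1`

If I swap the group on C3, what does that do to the silicon shift from C5 to C3?

The single change is that group on C3, and the rest of the two molecules is the same. The 1,3-dioxolan-2-yl member reacts as `F[Si:2](F)(F)[CH2:5]/[CH:4]=[CH:3]/C1OCCO1>>F[Si:2](F)(F)[C@@H:3](C1OCCO1)[CH:4]=[CH2:5]`, and the 3-pyridyl member reacts as `F[Si:2](F)(F)[CH2:5]/[CH:4]=[CH:3]/c1cccnc1>>F[Si:2](F)(F)[C@@H:3](c1cccnc1)[CH:4]=[CH2:5]`. Read either one from left to right: silicon, with its three fluorines, starts on C5 and ends on C3. Si2-C3 forms and Si2-C5 breaks, while C4-C3 drops to a single bond and C5-C4 rises to a double bond. The 1,3-dioxolan-2-yl group is a saturated five-membered ring with two oxygens, bound through the carbon between them. The 3-pyridyl group is a six-membered ring with one nitrogen, bound through a ring carbon. Either group stands directly on C3, an atom that gains a bond in this step.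

That leaves three questions. How high is the barrier with each group? What happens at the transition state to the bond at C3, and to the bond at C5? Where does the step end?

Take the barrier. For the energies, barriers are counted from the reactant at its lowest located minimum; unless something else is named they are given in electronic energy, in the gas phase, at ωB97M-V/def2-TZVP//B3LYP-D3(BJ)/def2-SVP. In the calculation, from the 3-pyridyl member to the 1,3-dioxolan-2-yl member the barrier in electronic energy above the reactant at its lowest located minimum at ωB97M-V/def2-TZVP//B3LYP-D3(BJ)/def2-SVP in the gas phase goes down by 2.2 kcal/mol, from 48.0 kcal/mol to 45.8 kcal/mol.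

Now the two transition states. For the bonds, bond orders are Wiberg bond orders in the IAO basis, at B3LYP-D3(BJ)/def2-SVP. The group stands on C3. The bond to look at next is Si2-C3, the one forming at that atom. The optimised structures have 2.18 Å for Si2-C3 and 2.23 Å for Si2-C5 at the transition state of the 3-pyridyl member, alongside 2.18 Å for Si2-C3 and 2.15 Å for Si2-C5 at the transition state of the 1,3-dioxolan-2-yl member. Side by side, the two members are about the same in the Si2-C3 distance and the share of its change in bond order that Si2-C3 has made, all at the transition state.

How far has Si2-C5 come in each member, the bond breaking at the other end of the shift? The share of its change in bond order that Si2-C5 has made at the transition state of the 1,3-dioxolan-2-yl member, 57%, is smaller than that at the transition state of the 3-pyridyl member, 66%. Turning to the two bonds within one structure, at the transition state of the 3-pyridyl member, Si2-C5 is further along than Si2-C3, and Si2-C3 at the transition state of the 3-pyridyl member, 2.18 Å, is shorter than Si2-C5, 2.23 Å. As for the place of the saddle point along the path, the transition state is central in both members.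

The step ends at the product, with silicon on C3 and the double bond between C4 and C5. The reaction energy in electronic energy between the reactant and the product, each at its lowest located minimum at ωB97M-V/def2-TZVP//B3LYP-D3(BJ)/def2-SVP in the gas phase for the 1,3-dioxolan-2-yl member, 0.1 kcal/mol, is lower than that for the 3-pyridyl member, 5.5 kcal/mol.

Does the barrier go along with the Si2-C5 distance at the transition state?

In this pair the lower barrier in electronic energy above the reactant at its lowest located minimum at ωB97M-V/def2-TZVP//B3LYP-D3(BJ)/def2-SVP in the gas phase goes with the shorter Si2-C5 distance at the transition state.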